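Here is the reaction as drawn: `C[C-:1](C)[NH+:5]=[C:8](N)N.[CH4:2]>>C[C:1](C)([NH:5][CH:8](N)N)[CH3:2]`. This step is classed by the bonds that change in it: a carbon-carbon bond forms, a carbon-hydrogen bond forms, a carbon-hydrogen bond breaks and a carbon-nitrogen double bond becomes a single bond; the other members are steps that start from two molecules, taken from a public data set and computed anew, that share this pattern. For the class it counts which bonds change and which of them share an atom, nothing else in the molecules; no member has more than 10 non-hydrogen atoms.

What sits on the reacting atoms? Start with C1: it bears two methyl groups and a formal negative charge, and a single bond joins it to N5. N5 carries one hydrogen and a formal positive charge, and its double bond runs to C8. C8 bears two amino groups and no hydrogen. You are looking at one molecule with opposite formal charges on neighbouring atoms, and its net charge is zero. And the partner? It is methane: C2 with four hydrogens and nothing else, and H2 is one of those four.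

Which bonds must change between these two molecules? The C2-H2 bond breaks. C2, with its other three hydrogens, is now a methyl group on C1, and C1-C2 is the new bond there. H2 goes to C8, where C8-H2 is the second new bond. What does each reacting atom bear in the product? C1 has three methyl groups and N5, with no formal charge. N5 has single bonds to C1 and C8 and no formal charge. C8 has the former H2, two amino groups and N5.

B3LYP-D3(BJ)/def2-SVP for energies, geometries and harmonic frequencies alike, ideal gases at 298.15 K and 1 atm each; in this class two molecules meet at the saddle point, and barriers count from the separated molecules. To the electronic barrier are added the changes in zero-point energy and thermal enthalpy and the entropy term, which is minus the temperature times the change in entropy. This step's barrier goes from 26.7 kcal/mol in electronic energy to 36.5 kcal/mol in free energy: by +9.8 kcal/mol. By itself the entropy term is +11.2 kcal/mol: two molecules that moved freely are one unit at the saddle point, and that motion is now vibration. Over 64 counted steps of the class: a median correction of +9.7 kcal/mol, +8.0 kcal/mol to +11.4 kcal/mol for four in five; this step's correction lies inside that range. An estimate for a further step of the class: its electronic barrier and 9.7 kcal/mol on top, give or take 1.7 kcal/mol; at least four counted steps in five bear that out. For this step the sum is 36.4 kcal/mol, the computed barrier 36.5 kcal/mol: a gap of 0.1 kcal/mol, inside the margin.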